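Start with the drawing, `FC(F)(F)/[CH:1]=[CH:2]/[CH:5]=[CH2:4].CN1C(=O)[CH:7]=[CH:6]C1=O>>CN1C(=O)[C@H:7]2[CH2:4][CH:5]=[CH:2][C@H:1](C(F)(F)F)[C@H:6]2C1=O`. A trifluoromethyl group sits on C1 at one end of the four-carbon chain, while C4 at the other end is a bare methylene end. C2 and C5, the inner carbons of the chain, carry only hydrogen. On the other partner, C6 and C7 each stand next to a carbonyl carbon of a five-membered ring, and the nitrogen of that ring bears a methyl group.

As drawn, from left to right, this step is a Diels-Alder reaction.

Two bonds form, C4-C7 and C1-C6. C5-C2 rises to a double bond, while C4-C5, C2-C1 and C7-C6 each drop to a single bond. At the transition state of this path the reacting atoms form a ring of six atoms, and the arrangement is exo.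

The forecaster reasoned that the electron-poor dienophile should make this addition easy. It thought the trifluoromethyl group on C1 would weaken the polarity match with the diene. The forecaster argued that swapping two pi bonds for two sigma bonds should make the step strongly downhill. It expected the fused product to give back part of that gain.

So how high is the barrier? Unless something else is named, an energy here is an electronic energy at ωB97M-V/def2-TZVP on geometries from B3LYP-D3(BJ)/def2-SVP in the gas phase and a barrier is counted from the separated molecules. The calculation finds a barrier of 18.2 kcal/mol above the separated molecules, in electronic energy at ωB97M-V/def2-TZVP//B3LYP-D3(BJ)/def2-SVP in the gas phase. The blind forecast of 19.0 kcal/mol for the barrier in electronic energy above the separated molecules at ωB97M-V/def2-TZVP//B3LYP-D3(BJ)/def2-SVP in the gas phase was 0.8 kcal/mol too high, which counts as a hit.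

That is one number for one saddle point, and a chemist planning a reaction will meet others for the same structure. Adding zero-point energy brings a barrier of 19.7 kcal/mol above the separated molecules, in electronic energy with zero-point energy at ωB97M-V/def2-TZVP//B3LYP-D3(BJ)/def2-SVP in the gas phase. The next kind of energy gives a barrier of 19.0 kcal/mol above the separated molecules, in enthalpy at ωB97M-V/def2-TZVP//B3LYP-D3(BJ)/def2-SVP in the gas phase. Moving on to free energy, the count stands at a barrier of 32.7 kcal/mol above the separated molecules, in free energy (harmonic, 1 atm) at ωB97M-V/def2-TZVP//B3LYP-D3(BJ)/def2-SVP in the gas phase. The treatment of the low modes changes this to a barrier of 33.9 kcal/mol above the separated molecules, in free energy (low modes after Grimme, 1 atm) at ωB97M-V/def2-TZVP//B3LYP-D3(BJ)/def2-SVP in the gas phase.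

The standard state of a free energy says at which pressure or concentration each molecule is counted, and for dissolved molecules the convention is a fixed concentration. On that footing the harmonic count comes to a barrier of 30.8 kcal/mol above the separated molecules, in free energy (harmonic, 1 M) at ωB97M-V/def2-TZVP//B3LYP-D3(BJ)/def2-SVP in the gas phase. With the low modes handled the other way, the same footing gives a barrier of 32.0 kcal/mol above the separated molecules, in free energy (low modes after Grimme, 1 M) at ωB97M-V/def2-TZVP//B3LYP-D3(BJ)/def2-SVP in the gas phase.

There is also the question of where the count begins. The other start gives a barrier of 21.1 kcal/mol above the complex of the two partners, in electronic energy at ωB97M-V/def2-TZVP//B3LYP-D3(BJ)/def2-SVP in the gas phase. The free-energy count from that complex, on the concentration footing, is a barrier of 24.9 kcal/mol above the complex of the two partners, in free energy (harmonic, 1 M) at ωB97M-V/def2-TZVP//B3LYP-D3(BJ)/def2-SVP in the gas phase. How far apart do the two zeros lie? Counted from the complex of the two partners the barrier in electronic energy at B3LYP-D3(BJ)/def2-SVP in the gas phase is 5.7 kcal/mol higher than counted from the separated molecules. One caution: in a basis of this size each partner borrows the other's basis functions once the two are close, which lowers the complex and the transition state by a few kcal/mol against the separated molecules (basis-set superposition).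

Now for where the step leads. The path has a reaction energy that comes to -48.9 kcal/mol between the minima at the two ends of the path, in electronic energy at ωB97M-V/def2-TZVP//B3LYP-D3(BJ)/def2-SVP in the gas phase. The same path also has a reaction energy that comes to -46.0 kcal/mol between the minima at the two ends of the path, in electronic energy at B3LYP-D3(BJ)/def2-SVP in the gas phase. The step has a reaction energy that comes to -51.9 kcal/mol between the separate, relaxed molecules of the two sides, in electronic energy at ωB97M-V/def2-TZVP//B3LYP-D3(BJ)/def2-SVP in the gas phase. The blind forecast of -35.0 kcal/mol for the reaction energy in electronic energy between the separate, relaxed molecules of the two sides at ωB97M-V/def2-TZVP//B3LYP-D3(BJ)/def2-SVP in the gas phase was 16.9 kcal/mol too high.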